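The bonds to be made and broken in `Clc1cccc([C:1]#[N+:4][O-:9])c1.COC(=O)[C:5]#[C:3]C(F)(F)F>>COC(=O)[c:5]1[c:1](-c2cccc(Cl)c2)[n:4][o:9][c:3]1C(F)(F)F` can be named by their atom labels. C1-C5 forms, O9-C3 forms, and no drawn bond is cut outright; C1-N4 and C5-C3 go from triple to double in a Kekulé drawing of the product. N4-O9 is a single bond on both sides of the drawing.

The first partner, `[O-:9][N+:4]#[C:1]c1cccc(Cl)c1`, is a nitrile oxide: C1 carries an aryl ring with chlorine in a meta position and is joined by a triple bond to N4, which bears the formal positive charge, while O9, singly bonded to N4, bears the formal negative charge. The second partner, `COC(=O)[C:5]#[C:3]C(F)(F)F`, is an internal alkyne: C5 carries the methyl ester group, C3 carries the trifluoromethyl group, and neither carbon has a hydrogen. The two ends of the alkyne carry different groups, so the labels matter: C1 bonds to C5, the carbon with the ester group, and O9 bonds to C3, the carbon with the trifluoromethyl group.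

The product, `COC(=O)[c:5]1[c:1](-c2cccc(Cl)c2)[n:4][o:9][c:3]1C(F)(F)F`, is an isoxazole, a five-membered ring of O9, N4, C1, C5 and C3. The aryl ring stays on C1, the ester group on C5 and the trifluoromethyl group on C3, and the formal charges of the nitrile oxide are gone from the drawing. No hydrogen moves in this step.

At the saddle point of this step the reacting atoms form a ring of five atoms. How high does that saddle point stand?

Each number in a solvent rests on single points at the gas-phase geometries, in electronic energy at B3LYP-D3(BJ)/def2-SVP, and is set against the gas phase; the barrier is counted from the complex of the two partners; up to 0.5 kcal/mol counts as about the same. For this structure the calculation arrives at a barrier of 13.4 kcal/mol in the gas phase. With the conductor-like model, acetonitrile lowers the barrier by 0.1 kcal/mol; toluene lowers it by 0.1 kcal/mol: both count as about the same as in the gas phase. With SMD, acetonitrile raises the barrier by 0.1 kcal/mol; toluene raises it by 0.3 kcal/mol: both count as about the same as in the gas phase. The conductor-like model and SMD lie within 0.5 kcal/mol of each other in the barrier, for each solvent. The charges are IAO charges. In these drawings C1 is the carbon of the nitrile oxide, N4 and O9 are its nitrogen and oxygen, C5 is the alkyne carbon with the ester group and C3 is the alkyne carbon with the trifluoromethyl group; C1-C5 and O9-C3 form at them, and C1-N4 and C5-C3 go from triple to double. Signs aside, the labelled atoms bear about as much charge at the transition state as at the reactant end of the path. In every 100 steps computed alike whose labelled atoms bear about as much charge, signs aside, at the transition state, acetonitrile in the conductor-like model lowers the barrier in 51, raises it in 16 and leaves it about the same in 33: this step belongs to the 33 with about the same barrier; in SMD acetonitrile leaves this step's barrier about the same.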